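`C[C:3]#[N+:9][O-:1].O=C1C=CC(=O)[CH:2]=[C:7]1Br`

How far along its path does the saddle point of this step lie, and where does that place it among the steps of its class?

The ring of atoms in which the bonds change is the ring that C3, N9, O1, C2 and C7 form at the saddle point, five atoms in all, and the reaction that closes it is `C[C:3]#[N+:9][O-:1].O=C1C=CC(=O)[CH:2]=[C:7]1Br>>C[C:3]1=[N:9][O:1][C@@H:2]2C(=O)C=CC(=O)[C@:7]12Br`. As drawn, from left to right, this step is a 1,3-dipolar cycloaddition of a nitrile oxide to an alkene.

The nitrile oxide, `C[C:3]#[N+:9][O-:1]`, is acetonitrile oxide, an open chain of C3, N9 and O1 with a methyl group on C3. C3 is triple-bonded to N9, N9 carries a positive formal charge and O1 a negative one. The alkene partner, `O=C1C=CC(=O)[C:7](Br)=[CH:2]1`, is a benzoquinone that bears one bromine atom, a six-membered ring with two carbonyl groups opposite each other and two carbon-carbon double bonds. The double bond that reacts is C2-C7. C7 bears the bromine atom and C2 a hydrogen atom, and each of these two carbons stands next to a carbonyl carbon of its own. The other double bond of the ring carries a hydrogen atom on each of its carbons and takes no part in the change.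

Two new bonds form between the partners. C3-C7 joins the carbon of the nitrile oxide to the ring carbon that bears bromine, and O1-C2 joins the oxygen to the ring carbon that bears hydrogen. C7-C2 drops to a single bond. C3-N9, drawn as a triple bond in the nitrile oxide, is drawn as a double bond in the product.

The product, `C[C:3]1=[N:9][O:1][C@@H:2]2C(=O)C=CC(=O)[C@:7]12Br`, is bicyclic: a new five-membered ring runs through C3, N9, O1, C2 and C7 and shares C2-C7 with the six-membered ring. C7 now holds the bromine atom, C3, C2 and a carbonyl carbon. C2 holds O1, C7, a carbonyl carbon and its hydrogen atom. Around the reacting atoms, then, the groups as drawn are a methyl group on C3, a bromine atom on C7, a hydrogen atom on C2, and a carbonyl group next to each of C2 and C7.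

How far a bond has come means the share that it has made of its change in Wiberg bond order between the path's two ends; energies are electronic, at B3LYP-D3(BJ)/def2-SVP, in the gas phase, counted from the complex of the two partners. The barrier comes to 16.7 kcal/mol, the reaction energy to -21.2 kcal/mol. At the saddle point C3-C7 measures 2.14 Å (bond order 0.34) and O1-C2 measures 2.15 Å (bond order 0.29). 33%: so far, on the mean, the two forming bonds have come at the saddle point; over 1,461 steps of the class, computed alike, the median is 26%, and the middle eight tenths run from 21% to 31%: this step lies over the upper end of that span. Of these steps the half with a reaction energy of -34.6 kcal/mol or under has its saddle points at a median of 24%, the other half at 29%: in this class the bonds have come less far at the saddle points of the more downhill steps; this step is of the less downhill half. Beside two other classes computed alike, from the most downhill on, each with its median reaction energy and the median of how far the bonds have come at its saddle points: this step's own class, 1,461 steps: -34.6 kcal/mol, 26%; 94 steps of the kind a six-electron ring closure of a dienylketene to a cyclohexa-2,4-dienone: -28.2 kcal/mol, 28%; 333 steps of the kind a cheletropic loss of carbon monoxide from a cyclic ketone to a diene: +28.4 kcal/mol, 58%. Within 5 points of the median of this step's class: there lie eight of ten or more of its steps, and so much a next step of the class has to allow for; less far the more downhill that next step is. For steps of this kind the more reliable ωB97M-V/def2-TZVP puts the reaction energy about 10 kcal/mol lower than B3LYP-D3(BJ)/def2-SVP does, which would make it about -31 kcal/mol for this step. At ωB97M-V/def2-TZVP the median reaction energy for this step's class would be about -45 kcal/mol in place of -34.6 kcal/mol.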